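`CC(C)[C@@H:3](C)[C:4](=O)[N:1]=[N+:7]=[N-:6]`

Seeing these structures, the forecaster reasoned that one coupled motion should carry C3 from C4 to N1 while N7 and N6 departed as dinitrogen. The step is `CC(C)[C@@H:3](C)[C:4](=O)[N:1]=[N+:7]=[N-:6]>>CC(C)[C@@H:3](C)[N:1]=[C:4]=O.[N:7]#[N:6]`. In the reactant, C3 bears a methyl group, an isopropyl group and a hydrogen, and it is bonded to the carbonyl carbon C4. C4 also carries N1, the inner end of the azide chain that runs on through N7 to N6. C3-N1 forms, and C3-C4 and N1-N7 break. C4-N1 rises to a double bond in the product `CC(C)[C@@H](C)N=C=O`, and the departing fragment is `N#N`.

The forecaster reasoned that a strong carbon-carbon bond would have to be partly broken on the way up. The forecaster thought that a nitrogen-nitrogen bond would also need stretching before the very strong dinitrogen triple bond paid anything back. The forecaster judged that a more substituted carbon would migrate more readily than a methyl group. The barrier was thought to lie somewhat beneath that of the simplest acyl azide. At the saddle point the bond from C3 to C4 should be clearly stretched but unsevered. The bond from N1 to N7 should be pulled well toward cleavage with the dinitrogen still attached. The forecaster concluded that the transition state would be central because both bond changes should be partly advanced and the energy of nitrogen loss should still be unreleased.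

Turning to the calculation, energies are given in free energy (harmonic, 1 atm) at ωB97M-V/def2-TZVP//B3LYP-D3(BJ)/def2-SVP in the gas phase, unless something else is named, and a barrier is counted from the reactant at its lowest located minimum. The step costs a barrier in free energy (harmonic, 1 atm) above the reactant at its lowest located minimum at ωB97M-V/def2-TZVP//B3LYP-D3(BJ)/def2-SVP in the gas phase that comes to 22.4 kcal/mol. The blind forecast of 27.0 kcal/mol for the barrier in free energy (harmonic, 1 atm) above the reactant at its lowest located minimum at ωB97M-V/def2-TZVP//B3LYP-D3(BJ)/def2-SVP in the gas phase lies 4.6 kcal/mol over the calculated value. The energy balance of the step is a reaction energy of -67.1 kcal/mol in free energy (harmonic, 1 atm) between the separate, relaxed molecules of the two sides at ωB97M-V/def2-TZVP//B3LYP-D3(BJ)/def2-SVP in the gas phase.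

Next comes the geometry. The saddle point itself has a single imaginary frequency of 551i cm-1. The carbon-carbon bond on the migrating group runs from a C3-C4 distance of 1.52 Å at the reactant end of the path to a C3-C4 distance of 1.60 Å at the transition state. On this distance, the forecast of 1.85 Å for C3-C4 is 0.25 Å longer than the calculated value. The nitrogen-nitrogen bond runs from an N1-N7 distance of 1.24 Å at the reactant end of the path to an N1-N7 distance of 1.79 Å at the transition state. The forecast of 1.65 Å for N1-N7 is 0.14 Å shorter than the calculated value and counts as a hit. For the third bond, the saddle point has a C3-N1 distance of 2.20 Å, and the path ends with a C3-N1 distance of 1.45 Å at the product end of the path.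

The remaining question is how far each bond has come, and here bond orders are Wiberg bond orders in the IAO basis and charges are IAO charges, at B3LYP-D3(BJ)/def2-SVP. The saddle point has N1-N7 with a bond order of 0.49 at the transition state and C3-C4 with a bond order of 0.76. In terms of progress, N1-N7 has made 66% of its change in bond order, and C3-C4 has made 21% of its change in bond order. For the bond under construction, C3-N1 has made 15% of its change in bond order. The imaginary mode carries the same three bonds in its motion: of the stretching of the three forming and breaking bonds in the imaginary mode, N1-N7 makes up 75%. Among the charges, the reactant has 0.36 e on N7 at the reactant end of the path, and the saddle point has 0.14 e on N7 at the transition state. Along the path the bonds change in one stage, with a synchronicity of 0.52 at the transition state. On average the three forming and breaking bonds stand at 34% of their change in bond order at the transition state. The blind forecast that the transition state would be central does not hold: the saddle point is early.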